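`COc1ccccc1[B@@H-:5](C)[N+:9](C)=[CH2:3]>>COc1ccccc1[B:5](C)[N:9](C)[CH3:3]`

`C[B@@H-:5](C1OCCO1)[N+:9](C)=[CH2:3]>>C[B:5](C1OCCO1)[N:9](C)[CH3:3]`

The two reactions drawn here belong to one class: read from left to right, each is a hydride shift from boron to carbon in the Lewis adduct of a borane and an imine.

The single change between the two structures is the group bonded directly to B5, an atom that gives up a bond in the reaction: the 2-methoxyphenyl member carries a 2-methoxyphenyl group there, and the 1,3-dioxolan-2-yl member carries a 1,3-dioxolan-2-yl group. The aryl group is a benzene ring with a methoxy group on the ring carbon next to the one bonded to boron. The 1,3-dioxolan-2-yl group is a saturated five-membered ring of three carbons and two oxygens, attached to boron through the carbon between the two oxygens. All else is common to both members. In each reactant, B5 also bears a methyl group and the hydride H5 and is bonded to N9, which gives a four-coordinate boron with a formal negative charge. N9 bears a methyl group, is doubly bonded to the methylene carbon C3 and carries the formal positive charge. In the reaction, the H5-C3 bond forms, the B5-H5 bond breaks and C3-N9 drops to a single bond. Each product is neutral, with a three-coordinate B5 bonded to the changed group, the methyl group and N9. C3 has become a methyl group, so N9 is part of a dimethylamino group.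

The geometries come from B3LYP-D3(BJ)/def2-SVP for both levels; no lower barrier is named where the two lie within 1.0 kcal/mol; either member's barrier starts from the reactant at its lowest located minimum; all barriers here are electronic energies in the gas phase.

The barriers at B3LYP-D3(BJ)/def2-SVP are 29.6 kcal/mol for the 2-methoxyphenyl member and 32.2 kcal/mol for the 1,3-dioxolan-2-yl member: the two lie 2.6 kcal/mol apart, and the 2-methoxyphenyl member has the lower barrier.

At ωB97M-V/def2-TZVP the barrier is 28.8 kcal/mol for the 2-methoxyphenyl member and 31.9 kcal/mol for the 1,3-dioxolan-2-yl member; the 2-methoxyphenyl member's is the lower by 3.1 kcal/mol.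

With the change of level the 2-methoxyphenyl member's barrier moves by -0.8 kcal/mol and the 1,3-dioxolan-2-yl member's by -0.3 kcal/mol; the gap, the 1,3-dioxolan-2-yl member's barrier less the 2-methoxyphenyl member's, goes from +2.6 kcal/mol to +3.1 kcal/mol: a move of 0.5 kcal/mol.

Among 115 counted pairs that 80 reactions of the class form, by size, the median move is 0.7 kcal/mol for a barrier and 0.8 kcal/mol for a gap, and eight gaps of ten move by 1.5 kcal/mol or less; of the 75 pairs whose gap is called at B3LYP-D3(BJ)/def2-SVP, the order is kept at ωB97M-V/def2-TZVP by 65, turned round by none and too close to call for 10; the count holds this pair too.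

As for a further pair of this class, what the gap is at B3LYP-D3(BJ)/def2-SVP serves as the estimate at ωB97M-V/def2-TZVP, and 1.5 kcal/mol is what eight of ten keep within; against a gap's 0.8 kcal/mol, a barrier's own median move is 0.7 kcal/mol: no more; what is counted is how the change of level carries through a pair, not the error of either level.

Worked on this pair: a move of 0.5 kcal/mol, within the 1.5 kcal/mol that eight of ten keep; the 2-methoxyphenyl member has the lower barrier at B3LYP-D3(BJ)/def2-SVP and at ωB97M-V/def2-TZVP alike: the order holds.

How often such an estimate holds was counted on some computed cases of the class; for further cases it may hold less often.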